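For the step `CN(C)C(=O)[C:6](=[O:9])[CH2:1][Si:8](C)(C)C>>CN(C)C(=O)[C:6]([O:9][Si:8](C)(C)C)=[CH2:1]`, which bonds change, between which atoms, and what does the calculation give for its barrier?

As drawn, from left to right, this step is a 1,3-shift of a silyl group from carbon to oxygen.

Si8-O9 has to form and Si8-C1 has to break. Two further bonds change order in the same step: C1-C6 rises to a double bond and C6-O9 drops to a single bond.

The reactant, `CN(C)C(=O)[C:6](=[O:9])[CH2:1][Si:8](C)(C)C`, is a chain with two adjacent carbonyl groups. At one end stands the dimethylamide group, whose carbonyl carbon carries a nitrogen with two methyl groups and is bonded to C6. C6 is a ketone carbon: it has its double bond to O9, its bond to the amide carbonyl carbon, and a single bond to C1. C1 is a methylene carbon with two hydrogens, and its remaining bond goes to Si8. Si8 and its three methyl groups make up a trimethylsilyl group. O9 is bonded to C6 alone. Along the chain, three bonds separate Si8 from O9: Si8-C1, C1-C6 and C6-O9. Neither molecule contains a ring, both are neutral, and the two are isomers.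

New in the product, `[CH2:1]=[C:6]([O:9][Si:8](C)(C)C)C(=O)N(C)C`, are the Si8-O9 bond and the C1-C6 double bond. C1 is now a methylene end with its two hydrogens, O9 links C6 to the trimethylsilyl group, and C6 bears O9, C1 and the amide carbonyl carbon. The dimethylamide group is unchanged as drawn.

Counted from the reactant at its lowest located minimum: electronic energies, gas phase, geometries from B3LYP-D3(BJ)/def2-SVP throughout. 36.3 kcal/mol at B3LYP-D3(BJ)/def2-SVP, 32.5 kcal/mol at ωB97M-V/def2-TZVP: this step's barrier moves by -3.8 kcal/mol between the two. In its class, 83 steps computed alike, the same change comes to -3.5 kcal/mol in the median and to between -4.1 kcal/mol and -2.8 kcal/mol in eight of ten: this step lies inside that span. For a next step of this class computed alike: add the class's median to the barrier at B3LYP-D3(BJ)/def2-SVP and allow for 0.7 kcal/mol: in eight of ten or more of these steps the sum lay that near the barrier at ωB97M-V/def2-TZVP. This step's own sum, 32.8 kcal/mol, misses its barrier at ωB97M-V/def2-TZVP by 0.3 kcal/mol: within the allowance; with nothing added the two barriers lie 3.8 kcal/mol apart; this step is itself among the 83 steps counted.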